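I start with what the forecaster could see. It had the two drawn structures, `C[C@H:2]([OH:6])[C:4](O)(O)[NH:9]O` and `C[C@@H](NO)C(O)(O)O`, the four bonds that change, and the method to be used. It had no energy, no length, no bond order. I want to keep that line clean.

What do the structures say? C2 carries a methyl group and the hydroxyl oxygen O6. C4, its neighbour, carries two further hydroxyl groups and the hydroxylamino nitrogen N9. In the product the two groups have swapped carbons. C2-N9 forms. C4-O6 forms. C2-O6 breaks. C4-N9 breaks. The reacting atoms C2, O6, C4 and N9 make a ring of four atoms at the saddle point. The descriptor at C2 changes as well.

Now the forecaster's reasoning. The forecaster reasoned that both migrating atoms would have to sit over the carbon-carbon bond at once, with poor overlap in the small ring. A demanding barrier was therefore expected. The forecaster thought that the two hydroxyl groups on C4 would spread the positive character developing there when N9 lets go. That should soften the climb, in the forecaster's view. The forecaster judged reactant and product to be close in energy, so it expected the saddle point near the middle of the path. Both partial bonds to N9 were expected to be long and alike. The breaking one was guessed marginally longer, because the forecaster thought its loss would be the best stabilised.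

I turn to the calculation, geometry to begin with. The forming bond to nitrogen comes out as C2-N9 at 2.20 Å at the transition state. The forecast of 2.05 Å for C2-N9 was 0.15 Å too short, which counts as a hit. Next I ask about the breaking bond to the same nitrogen. It starts as C4-N9 at 1.47 Å at the reactant end of the path. At the saddle point the optimised structure has C4-N9 at 2.49 Å at the transition state. For this distance, the forecast of 2.12 Å for C4-N9 was 0.37 Å too short. The oxygen side completes the ring, and there C2-O6 at the transition state, 1.83 Å, is shorter than C4-O6, 2.02 Å.

How far has each bond come? I need a convention: by bond order is meant the Wiberg bond order in the IAO basis, by charge the IAO charge, at B3LYP-D3(BJ)/def2-SVP. On the nitrogen side, C4-N9 stands at 94% of its change in bond order at the transition state, while C2-N9 stands at 33% of its change in bond order. On the oxygen side, C2-O6 stands at 54% of its change in bond order, and C4-O6 stands at 24% of its change in bond order. I commit to the mean as my measure of position: on average the four forming and breaking bonds stand at 51% of their change in bond order. As to where the saddle point lies, the blind forecast that the transition state would be central holds: this is a central transition state.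

What moves in the mode? The saddle point has a single imaginary frequency of 663i cm-1. Within it, of the stretching of the four forming and breaking bonds in the imaginary mode, C2-N9 makes up 47%, and of the stretching of the four forming and breaking bonds in the imaginary mode, C2-O6 makes up 42%.

Only the energies remain. Here the level is ωB97M-V/def2-TZVP//B3LYP-D3(BJ)/def2-SVP in the gas phase and the energies are given in electronic energy, unless something else is named; a barrier is counted from the minimum at the reactant end of the path. The two minima are linked by a reaction energy of -6.1 kcal/mol in electronic energy between the minima at the two ends of the path at ωB97M-V/def2-TZVP//B3LYP-D3(BJ)/def2-SVP in the gas phase. At this level the step is more downhill than the forecaster expected in judging reactant and product close in energy. The climb comes out as an 85.3 kcal/mol barrier in electronic energy above the minimum at the reactant end of the path at ωB97M-V/def2-TZVP//B3LYP-D3(BJ)/def2-SVP in the gas phase. On the height, the blind forecast of 52.0 kcal/mol for the barrier in electronic energy above the minimum at the reactant end of the path at ωB97M-V/def2-TZVP//B3LYP-D3(BJ)/def2-SVP in the gas phase was 33.3 kcal/mol too low.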